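Somebody working blind has only a drawing to go on: the structures at the two ends, the bonds that change, the level and the medium. No energy, no distance and no charge of the calculation is in view. The step as drawn is `C[S:5][O:9][CH2:3][C:1]#[C:7]C1CCC1>>C[S@:5](=[O:9])[C:7](C1CCC1)=[C:1]=[CH2:3]`. As drawn, from left to right, this step is a [2,3]-sigmatropic rearrangement of a propargylic sulfenate to an allenyl sulfoxide.

On the left, a methyl group sits on S5, S5 is bonded to O9, and O9 is bonded to the methylene carbon C3. C3 carries the alkyne, whose inner carbon is C1 and whose far carbon C7 bears a cyclobutyl group, a ring of four carbons. On the right, S5 keeps its methyl group, holds O9 by a double bond and is bonded to C7, while C7, C1 and C3 make up an allene with C3 as its methylene end. Between the two drawings, C7-S5 forms and C3-O9 breaks. O9-S5 rises to a double bond, C1-C3 rises to a double bond, and the triple bond C7-C1 becomes a double bond. S5, O9, C3, C1 and C7 are the ring of five atoms that the reacting atoms form at the transition state.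

From these drawings one would expect a large driving force. The forecaster reasoned that a weak sulfur-oxygen single bond and a weak carbon-oxygen bond would give way to a strong sulfur-oxygen double bond and a carbon-sulfur bond. The forecaster counted the change from alkyne to allene in the same balance. The forecaster concluded that the product should be much more stable. The forecaster argued that the transition state should therefore come early. At such a point the breaking carbon-oxygen bond should be stretched only moderately. The forming carbon-sulfur bond should still be long. The forecaster pictured a cyclic transition state in which sulfur would reach the alkyne terminus while oxygen would let go of carbon. The forecaster judged the step a thermal process that should run readily. It guessed one figure for the barrier on that ground and one distance for each of the two bonds.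

The energies come next. What follows is electronic energy at ωB97M-V/def2-TZVP on geometries from B3LYP-D3(BJ)/def2-SVP in the gas phase, with each barrier counted from the reactant at its lowest located minimum, wherever nothing else is named. For the step as drawn, the calculation arrives at a barrier of 22.9 kcal/mol at ωB97M-V/def2-TZVP//B3LYP-D3(BJ)/def2-SVP in the gas phase, in electronic energy, above the reactant at its lowest located minimum. The blind forecast of 21.0 kcal/mol for the barrier in electronic energy above the reactant at its lowest located minimum at ωB97M-V/def2-TZVP//B3LYP-D3(BJ)/def2-SVP in the gas phase turned out 1.9 kcal/mol too low, which counts as a hit. Across the whole step the energy balance stands at a -3.3 kcal/mol reaction energy at ωB97M-V/def2-TZVP//B3LYP-D3(BJ)/def2-SVP in the gas phase, in electronic energy, between the reactant and the product, each at its lowest located minimum. At this level, the driving force is smaller than the forecaster expected. The path has a single stage.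

The geometry of the saddle point speaks to the two distances. The bond that must break starts as C3-O9 at 1.43 Å at the reactant end of the path. The optimised saddle point has C3-O9 at 1.96 Å at the transition state. The forecast of 2.00 Å for C3-O9 turned out 0.04 Å too long, which counts as a hit. The bond that must form ends as C7-S5 at 1.86 Å at the product end of the path. The same saddle point has C7-S5 at 2.31 Å at the transition state. The forecast of 2.50 Å for C7-S5 turned out 0.19 Å too long.

The next question needs a measure of bonding and of charge: charges are IAO charges and bond orders are Wiberg bond orders in the IAO basis, at B3LYP-D3(BJ)/def2-SVP. At the saddle point the two drawn changes stand at a bond order of 0.39 for C7-S5 at the transition state and a bond order of 0.42 for C3-O9. Elsewhere along the ring the same structure shows a bond order of 1.46 for C1-C3, a bond order of 1.15 for O9-S5 and a bond order of 2.28 for C7-C1.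

The charges of that structure are best read beside those of the reactant, atom by atom. Sulfur shows 0.32 e on S5 at the reactant end of the path and then 0.69 e on S5 at the transition state. Its oxygen partner shows -0.50 e on O9 at the reactant end of the path and then -0.67 e on O9 at the transition state. For the methylene carbon the same two points give -0.05 e on C3 at the reactant end of the path and -0.16 e on C3 at the transition state. The alkyne carbon that receives sulfur has -0.05 e on C7 at the reactant end of the path and -0.07 e on C7 at the transition state.

What remains is the position of the saddle point between the two ends of the path. The changes in bond order there come with a synchronicity of 0.93 at the transition state. C7-S5 has covered 49% of the way to its product bond order at the transition state. C3-O9 has covered 56% of the way to its product bond order. The two forming and breaking bonds have made 52% of their change in bond order on average. The blind forecast that the transition state would be early does not hold: this is a central transition state.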